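What barrier does the step `N#CC1CC[C:5](=[O+:7][O-:6])CC1>>N#CC1CC[C:5]2(CC1)[O:7][O:6]2` have in two kinds of calculation, where does it stand among the steps of its class, and what carries over to a next step?

C5 is a member of a six-membered carbon ring, is flanked there by two methylene groups, and bears no hydrogen. The cyano group stands on the ring carbon across from C5, three bonds away along either side of the ring. Outside the ring, C5 carries O7 through a double bond; O7 bears the formal positive charge and is joined in turn to the terminal O6, which bears the formal negative charge. The step drawn here, read from left to right, is a closure of a carbonyl oxide to a dioxirane.

The new bond is C5-O6, formed between the carbon and the terminal oxygen, and C5-O7 drops to a single bond. Both formal charges are gone in the product. Its new feature is a three-membered ring of one carbon and two oxygens, spiro-joined to the six-membered carbon ring. C5 now bears two oxygens and two methylene groups, and O6 and O7 each bear two single bonds.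

On geometries from B3LYP-D3(BJ)/def2-SVP throughout: electronic energies in the gas phase, with barriers from the reactant at its lowest located minimum. At B3LYP/def2-SVP this step's barrier is 22.4 kcal/mol, at B3LYP-D3(BJ)/def2-SVP 22.2 kcal/mol: a move by -0.2 kcal/mol. The class's own record, 32 steps computed alike: a median move of 0.0 kcal/mol, eight of ten from -0.9 kcal/mol to +0.3 kcal/mol: this step lies inside that span. At 0.0 kcal/mol the class's median move adds little, so the allowance matters most; what carries over to a next step computed alike is the barrier at B3LYP/def2-SVP plus the class's median, with an allowance of 0.9 kcal/mol, as an estimate of the barrier at B3LYP-D3(BJ)/def2-SVP: for eight of ten or more of the counted steps the allowance was enough. Left as they are, this step's two barriers are 0.2 kcal/mol apart; the sum comes to 22.4 kcal/mol with the median, 0.2 kcal/mol away: within the allowance. None of the 32 steps counted is this step.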